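Look at the two molecules on the board, `[CH:8]#[N+:4][CH2-:7]` and `[CH:3]#[C:6]COC(F)(F)F`. One is a chain of three heavy atoms: C8 carries one hydrogen and a triple bond to N4, N4 bears a formal positive charge, and C7 at the other end is a methylene carbon with a formal negative charge. In the other molecule, a triple bond joins C3, which carries only a hydrogen, to C6, and C6 carries a methylene group with the trifluoromethoxy group on it. Which atoms meet? Here is the reaction as drawn, with its labels: `[CH:8]#[N+:4][CH2-:7].FC(F)(F)OC[C:6]#[CH:3]>>FC(F)(F)OC[C:6]1=[CH:3][CH:8]=[N:4][CH2:7]1`. Read the labels across the arrow: C8 meets C3, C7 meets C6, and the new bonds C8-C3 and C7-C6 close a ring.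

As drawn, from left to right, this step is a 1,3-dipolar cycloaddition of a nitrile ylide to an alkyne.

So what is open? How high is the barrier? Counted from where? And does the number stay put when you change the method on the same geometries?

You need a convention for any energy: barriers are counted from the separated molecules; unless something else is named they are given in electronic energy, in the gas phase, at ωB97M-V/def2-TZVP//B3LYP-D3(BJ)/def2-SVP. The calculation gives the step a 6.4 kcal/mol barrier in electronic energy above the separated molecules at ωB97M-V/def2-TZVP//B3LYP-D3(BJ)/def2-SVP in the gas phase.

Is that the barrier? It is one of them. The two partners also form a complex, and that minimum at the reactant end of the path is a starting point of its own. From it, the same saddle point carries an 8.8 kcal/mol barrier in electronic energy above the complex of the two partners at ωB97M-V/def2-TZVP//B3LYP-D3(BJ)/def2-SVP in the gas phase.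

How far apart do the two zeros lie? Look at the geometry's own level. Counted from the complex of the two partners the barrier in electronic energy at B3LYP-D3(BJ)/def2-SVP in the gas phase is 3.4 kcal/mol higher than counted from the separated molecules. Keep basis-set superposition in mind: with a double-zeta basis, partners that sit close use each other's basis functions, so the complex and the saddle point both come out a few kcal/mol too low relative to the separated molecules.

Now keep the geometries and change the method. What does each level give? On the geometries optimised at B3LYP-D3(BJ)/def2-SVP, the saddle point's and those of the minima on both sides, the barrier in electronic energy above the separated molecules in the gas phase comes to 3.9 kcal/mol at B3LYP-D3(BJ)/def2-SVP, 5.1 kcal/mol at B3LYP-D3(BJ)/def2-TZVP, 4.4 kcal/mol at M06-2X/6-31G(d), 6.1 kcal/mol at ωB97X-D/def2-SVP and 6.4 kcal/mol at ωB97M-V/def2-TZVP.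

How far does each one stand from the geometry's own level? Take them in turn. Set against B3LYP-D3(BJ)/def2-SVP, B3LYP-D3(BJ)/def2-TZVP//B3LYP-D3(BJ)/def2-SVP raises the barrier, counted from the separated molecules, by 1.2 kcal/mol, both in electronic energy in the gas phase. Next, set against B3LYP-D3(BJ)/def2-SVP, M06-2X/6-31G(d)//B3LYP-D3(BJ)/def2-SVP moves the barrier, counted from the separated molecules, by 0.5 kcal/mol, which counts as about the same, both in electronic energy in the gas phase. And set against B3LYP-D3(BJ)/def2-SVP, ωB97X-D/def2-SVP//B3LYP-D3(BJ)/def2-SVP raises the barrier, counted from the separated molecules, by 2.2 kcal/mol, both in electronic energy in the gas phase.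

Last, the medium. Put a continuum around the molecules: what happens to the barrier? You have two solvents here, each in two models. Going from the gas phase to a conductor-like polarizable continuum model of acetonitrile at B3LYP-D3(BJ)/def2-SVP, in electronic energy, raises the barrier, counted from the separated molecules, by 1.4 kcal/mol. Alongside it, going from the gas phase to the SMD (solvation model based on density) continuum model of acetonitrile at B3LYP-D3(BJ)/def2-SVP, in electronic energy, moves the barrier, counted from the separated molecules, by 0.8 kcal/mol, which counts as about the same. Then the other solvent: going from the gas phase to a conductor-like polarizable continuum model of toluene at B3LYP-D3(BJ)/def2-SVP, in electronic energy, moves the barrier, counted from the separated molecules, by 0.8 kcal/mol, which counts as about the same. And going from the gas phase to the SMD (solvation model based on density) continuum model of toluene at B3LYP-D3(BJ)/def2-SVP, in electronic energy, moves the barrier, counted from the separated molecules, by 0.2 kcal/mol, which counts as about the same.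

Where does all this lead? To `FC(F)(F)OCC1=CC=NC1`, where the chain and the alkyne have become a five-membered ring. The step has a -91.5 kcal/mol reaction energy in electronic energy between the minima at the two ends of the path at B3LYP-D3(BJ)/def2-SVP in the gas phase. It carries a -95.2 kcal/mol reaction energy in electronic energy between the minima at the two ends of the path at ωB97M-V/def2-TZVP//B3LYP-D3(BJ)/def2-SVP in the gas phase.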